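`COB(OC)[C:9]1=[CH:11][C@@:2]2(Cl)[C:6](=O)[O:3][C@@H:5]1[CH:10]=[CH:8]2`

Chlorine sits on C2, a bridgehead carbon of `COB(OC)[C:9]1=[CH:11][C@@:2]2(Cl)[C:6](=O)[O:3][C@@H:5]1[CH:10]=[CH:8]2`, and the carbonyl carbon C6 stands right next to it. The other bridgehead, C5, bears a hydrogen and the ring oxygen O3, and its neighbour C9 bears the dimethoxyboryl group, with two methoxy groups on boron. The reaction as drawn is `COB(OC)[C:9]1=[CH:11][C@@:2]2(Cl)[C:6](=O)[O:3][C@@H:5]1[CH:10]=[CH:8]2>>O=[C:6]=[O:3].COB(OC)[c:9]1[cH:5][cH:10][cH:8][c:2](Cl)[cH:11]1`. As drawn, from left to right, this step is a retro-Diels-Alder loss of carbon dioxide from the bicyclic adduct of a 2-pyrone and an alkyne.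

How are the two bridgeheads joined? Three bridges of two atoms each run from C2 to C5. One is C11 and C9, joined by a double bond, with a hydrogen on C11 and boron on C9. One is C8 and C10, also joined by a double bond, with a hydrogen on each. The third is the lactone unit, C6 and O3, with the carbonyl oxygen on C6.

Which bonds break? Two bonds break, C2-C6 and C5-O3, and these are the two links between the lactone bridge and the bridgeheads. No bond forms between atoms that were apart in the reactant.

What leaves? C6 and O3 leave as carbon dioxide, `O=[C:6]=[O:3]`. C6 keeps its carbonyl oxygen, and O3-C6 rises to a double bond.

What stays behind? The carbons C2, C11, C9, C5, C10 and C8 already form a six-membered ring in the reactant, and they are the benzene ring of `COB(OC)[c:9]1[cH:5][cH:10][cH:8][c:2](Cl)[cH:11]1`. In this ring C2-C8, C2-C11, C10-C5 and C5-C9 gain double-bond character, while C8-C10 and C11-C9, drawn double in the reactant, become bonds of the benzene ring. Chlorine stays on C2 and the dimethoxyboryl group on C9, with C11 between them, so the two groups stand meta to each other. C5 keeps its hydrogen.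

What does each breaking bond carry? C2-C6 joins the chlorine-bearing bridgehead to the carbonyl carbon. C5-O3 joins the hydrogen-bearing bridgehead, which has the boron-bearing C9 as a neighbour, to the ring oxygen.

A bond's progress is the share made of its change in Wiberg bond order from end to end of the path; the energies, electronic, in the gas phase, at B3LYP-D3(BJ)/def2-SVP, count from the minimum at the reactant end of the path. 13.2 kcal/mol up to the saddle point, -55.4 kcal/mol from end to end of the path. The saddle point has C2-C6 at 1.81 Å (bond order 0.59) and C5-O3 at 1.88 Å (bond order 0.47).

At the saddle point the two breaking bonds have come 40% of their way on the mean; its class, 372 steps computed alike, has a median of 39%, with eight of ten from 36% to 41%: this step lies at the upper edge of that span, within a point of its end. Cut in two at their median reaction energy, -53.4 kcal/mol, these steps stand so: the more downhill half has its saddle points at a median of 39%, the other half at 39%: within a point of each other: in this class the two halves do not part; this step is of the more downhill half. Beside two other classes computed alike, from the most downhill on, each with its median reaction energy and the median of how far the bonds have come at its saddle points: this step's own class, 372 steps: -53.4 kcal/mol, 39%; 179 steps of the kind a [4+2] cycloaddition of an alpha-oxoketene with a carbonyl compound to a 1,3-dioxin-4-one: -23.6 kcal/mol, 23%; 46 steps of the kind a five-centre loss of nitrous acid from a nitroalkane: +17.8 kcal/mol, 61%. Over the steps of this step's class the bond in C2-C6's place is the further along at the saddle point in 0 of every 100, the one in C5-O3's place in 83; in 17 the two are level or no call can be made; for this step no call can be made. Eight of ten or more of the steps of this step's class keep within 3 points of its median; allow for as much on a next step of the class.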